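How close can someone come to this transition state with only the structures in front of them?

Let us begin with what the forecaster could see, and what not. It had the two molecules, the bonds that change, the level of theory and the medium. It had no number of the calculation: no length, no charge, no energy.

Here is the reaction as drawn: `Fc1c(F)c(F)c(-c2ccc[n:6]c2)c(F)c1F.C[C:1](=[O:9])[O:3][OH:8]>>Fc1c(F)c(F)c(-c2ccc[n+:6]([O-:8])c2)c(F)c1F.C[C:1]([OH:9])=[O:3]`. The step drawn here, read from left to right, is an oxidation of a pyridine at nitrogen to its N-oxide by a peracid. Partner A is `Fc1c(F)c(F)c(-c2ccc[n:6]c2)c(F)c1F`, which bears N6, and partner B is `C[C:1](=[O:9])[O:3][OH:8]`, which bears C1, O3, H8, O8 and O9.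

Read the drawing slowly, atom by atom. In partner A, N6 is the ring nitrogen, and the ring carbon next but one to N6 carries a benzene ring with five fluorine atoms. In partner B, C1 carries a methyl group, O9 as its doubly bonded oxygen and O3 as its singly bonded oxygen. O3 is joined to O8, and O8 carries H8. On the product side, O8 sits on N6, the former H8 sits on O9, and O3 stays on C1. Two bonds form, N6-O8 and H8-O9, and two break, O8-H8 and O8-O3. In the drawing, C1-O9 drops to a single bond and O3-C1 rises to a double bond.

What can be reasoned from that alone? The forecaster reasoned that the five fluorine atoms would leave the lone pair on N6 less available than in a plain pyridine. It reasoned that this should raise the barrier relative to that plain pyridine. The forecaster concluded with one figure for the free-energy barrier above the complex of the two partners. The forecaster pictured H8 staying close to O8 at the transition state, and it expected the H8-O9 distance to be still long there. It guessed a value for each of these two distances. The forecaster judged the transition state central across all the coordinates.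

Now we turn to the calculation, beginning at the proton. On the peracid side, the calculation has an O8-H8 distance of 1.01 Å at the reactant end of the path, then an O8-H8 distance of 1.02 Å at the transition state. The forecast of 1.02 Å for O8-H8 was exactly right, which counts as a hit. On the receiving oxygen, the path ends with an H8-O9 distance of 1.01 Å at the product end of the path, and the optimised structure has an H8-O9 distance of 1.56 Å at the transition state. The forecast of 1.55 Å for H8-O9 was 0.01 Å too short, which counts as a hit.

Next come the two bonds between heavy atoms. The peroxide link shows an O8-O3 distance of 1.43 Å at the reactant end of the path, then an O8-O3 distance of 1.90 Å at the transition state. The new link to the ring nitrogen shows an N6-O8 distance of 1.80 Å, and then an N6-O8 distance of 1.28 Å at the product end of the path.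

How high does the path climb to reach that geometry? The level is ωB97M-V/def2-TZVP//B3LYP-D3(BJ)/def2-SVP in the gas phase, the energies are given in free energy (harmonic, 1 atm) and a barrier is counted from the complex of the two partners, unless something else is named. One figure stands apart from that convention: a 13.7 kcal/mol barrier at B3LYP-D3(BJ)/def2-SVP in the gas phase, in electronic energy, above the separated molecules. The figure that answers the question is a 31.2 kcal/mol barrier at ωB97M-V/def2-TZVP//B3LYP-D3(BJ)/def2-SVP in the gas phase, in free energy (harmonic, 1 atm), above the complex of the two partners. The blind forecast of 20.0 kcal/mol for the barrier in free energy (harmonic, 1 atm) above the complex of the two partners at ωB97M-V/def2-TZVP//B3LYP-D3(BJ)/def2-SVP in the gas phase was 11.2 kcal/mol too low.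

What does each partner pay on the way up? The electronic distortion energy of partner B at B3LYP-D3(BJ)/def2-SVP in the gas phase, 33.7 kcal/mol, is larger than that of partner A, 1.3 kcal/mol. Between the two distorted partners, the calculation has an electronic interaction energy of -21.4 kcal/mol between the two distorted partners at the transition state at B3LYP-D3(BJ)/def2-SVP in the gas phase. The whole step, end to end, comes with a -24.4 kcal/mol reaction energy at ωB97M-V/def2-TZVP//B3LYP-D3(BJ)/def2-SVP in the gas phase, in free energy (harmonic, 1 atm), between the minima at the two ends of the path.

That leaves the electrons and the look of the transition state. For these, by bond order is meant the Wiberg bond order in the IAO basis, by charge the IAO charge, at B3LYP-D3(BJ)/def2-SVP. Charge moves between the molecules here: partner A has given up 0.44 e of charge at the transition state, and partner B has taken up 0.44 e of charge at the transition state. The ring nitrogen shows -0.24 e on N6 at the reactant end of the path, then -0.02 e on N6 at the transition state. The departing peroxide oxygen shows -0.18 e on O3 at the reactant end of the path, then -0.40 e on O3 at the transition state.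

Now the bonds themselves. Around the oxygen in transit, the calculation has a bond order of 0.50 for N6-O8 and a bond order of 0.44 for O8-O3. Around the proton, it has a bond order of 0.68 for O8-H8 and a bond order of 0.19 for H8-O9. Set against their end values, N6-O8 has covered 38% of the way to its product bond order, and O8-O3 has covered 55% of the way to its product bond order. Turning to the proton, O8-H8 has covered 5% of the way to its product bond order, and H8-O9 has covered 26% of the way to its product bond order. On average the four forming and breaking bonds stand at 31% of their change in bond order. The same bonds give a synchronicity of 0.67 at the transition state. Along the path the bonds change in one stage. The blind forecast that the transition state would be central does not hold: this is an early transition state.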